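`COc1ccc([C:1]2=[C:10](C#N)[C:9](=[O:8])[C:4](=[O:7])[O:3]2)cc1>>COc1ccc([C:1]([C:10](C#N)=[C:9]=[O:8])=[O:3])cc1.[C-:4]#[O+:7]`

`N#C[C:10]1=[C:1](c2ccc(Br)cc2)[O:3][C:4](=[O:7])[C:9]1=[O:8]>>N#C[C:10]([C:1](c1ccc(Br)cc1)=[O:3])=[C:9]=[O:8].[C-:4]#[O+:7]`

The two reactions drawn here belong to one class: read from left to right, each is a loss of carbon monoxide from a furan-2,3-dione to an alpha-oxoketene.

The two structures differ at a single position, the group on C1: the 4-methoxyphenyl member carries a 4-methoxyphenyl group there, the 4-bromophenyl member a 4-bromophenyl group. Each reactant is a neutral molecule built on a five-membered ring of four carbon atoms and one oxygen atom. Read round the ring of either member, C1 is double-bonded to C10; C10 bears a cyano group and is joined to C9; C9 carries the carbonyl oxygen O8 and is joined to C4; C4 carries the carbonyl oxygen O7 and is joined to O3; and O3 closes the ring at C1. As drawn, two bonds break, O3-C4 and C4-C9, and no new link between separate atoms forms. In the same step, O3-C1 rises to a double bond, C9-C10 rises to a double bond, C4-O7 rises to a triple bond and C10-C1 drops to a single bond. The changed group stays on C1, an atom that keeps its three neighbours, and C1 stands next to O3, an atom that loses a bond. The methoxy group or bromine atom stands para to C1 on the benzene ring. The products of each member are carbon monoxide, made up of C4 and O7, and an open-chain alpha-oxoketene, in which C1 is a ketone carbon bearing the aryl group and C10 bears the cyano group and the ketene unit of C9 and O8.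

The numbers compared are barriers at B3LYP-D3(BJ)/def2-SVP in the gas phase; both kinds of energy are asked on one set of geometries, optimised at B3LYP-D3(BJ)/def2-SVP, with the harmonic frequencies from there; a gap is called only where it is larger than 1.0 kcal/mol; the two barriers have one kind of zero: the reactant at its lowest located minimum; the zero-point-corrected energy is the electronic energy plus the zero-point energy of the harmonic vibrations.

For the 4-methoxyphenyl member the barrier in electronic energy is 34.2 kcal/mol, for the 4-bromophenyl member it is 32.6 kcal/mol: the 4-bromophenyl member has the lower one, by 1.6 kcal/mol.

The 4-methoxyphenyl member's barrier stands at 31.1 kcal/mol and the 4-bromophenyl member's at 29.6 kcal/mol in the zero-point-corrected energy: the two lie 1.5 kcal/mol apart, and the 4-bromophenyl member has the lower barrier.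

The barriers move by -3.1 kcal/mol for the 4-methoxyphenyl member and by -3.0 kcal/mol for the 4-bromophenyl member between electronic energy and the zero-point-corrected energy; taken as the 4-bromophenyl member's barrier less the 4-methoxyphenyl member's, the gap is -1.6 kcal/mol in electronic energy and -1.5 kcal/mol in the zero-point-corrected energy, a move of 0.1 kcal/mol.

For the 345 pairs counted in this class, which 238 reactions make up, a barrier's move has a median size of 2.8 kcal/mol, a gap's move one of 0.1 kcal/mol, and eight of ten gaps move by no more than 0.2 kcal/mol; 196 of the pairs have a gap that is called in electronic energy: in the zero-point-corrected energy the order is kept in 191 of these, turned round in none and too close to call in 5; the count holds this pair too.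

As for a further pair of this class, the estimate of the gap in the zero-point-corrected energy is the gap in electronic energy, to within 0.2 kcal/mol in eight cases of ten; a barrier by itself moves by 2.8 kcal/mol in the median, at least twice as far as a gap (0.1 kcal/mol); these numbers leave aside how near the harmonic treatment comes to the truth.

The gap of this pair moves by 0.1 kcal/mol, which lies within the 0.2 kcal/mol of eight in ten; the pair's order holds: the 4-bromophenyl member has the lower barrier in electronic energy and in the zero-point-corrected energy.

How often such an estimate holds was counted on some computed cases of the class; for further cases it may hold less often.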